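`[CH2:2]=[N+:1]=[N-:5].CC(C)O[CH:4]=[C:3](C)C`

Five atoms make up the ring in which the bonds change: C2, N1, N5, C4 and C3. Take nothing about them on trust, and start from the drawing, which is `[CH2:2]=[N+:1]=[N-:5].CC(C)O[CH:4]=[C:3](C)C>>CC(C)O[C@H:4]1[N:5]=[N:1][CH2:2][C:3]1(C)C`. As drawn, from left to right, this step is a 1,3-dipolar cycloaddition of a diazo compound to an alkene.

What exactly stands on each side? On the left is `[CH2:2]=[N+:1]=[N-:5]`. Its methylene end, C2, is double-bonded to N1, which carries the formal positive charge, and N1 is double-bonded to N5, which carries the formal negative charge. Beside it is `CC(C)O[CH:4]=[C:3](C)C`, where C3 bears two methyl groups, C4 bears one hydrogen and the oxygen of an isopropoxy group, and a double bond joins the two carbons. On the right is `CC(C)O[C@H:4]1[N:5]=[N:1][CH2:2][C:3]1(C)C`, drawn with a five-membered ring of two nitrogens and three carbons and with no formal charges.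

Compare the two sides atom by atom. Two bonds form: C2-C3 is one new bond, N5-C4 the other. The oxygen-bearing carbon C4 thus ends up bonded to the terminal nitrogen N5, and the dimethyl carbon C3 to the methylene carbon C2. C2-N1 drops to a single bond, and C3-C4 drops to a single bond. N1 belongs to the ring, yet no new bond ends on it. C2 keeps both of its hydrogens, and the groups on C3 and C4 stay attached on both sides of the drawing.

A drawing settles which atoms are joined, and it settles no energy and no distance. Any claim about those needs its terms stated. The level is B3LYP-D3(BJ)/def2-SVP in the gas phase, the energies are given in electronic energy and a barrier is counted from the complex of the two partners, unless something else is named. By bond order is meant the Wiberg bond order in the IAO basis, by charge the IAO charge.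

Where on the path, then, does the transition state lie? 33% of the stretch of the path in which the bonds change lies before the transition state. By what measure is a transition state called early or late? Early or late is judged here by the bond orders: on average the two forming bonds have come 33% of their way at the transition state (early under 40%, late over 60%), which makes it early; the place on the way, in per cent of the stretch, is a second measure. Along the path the bonds change in one stage.

How high does that transition state stand? The calculation finds a barrier of 23.9 kcal/mol above the complex of the two partners, in electronic energy at B3LYP-D3(BJ)/def2-SVP in the gas phase. Beside it stands a barrier of 26.7 kcal/mol above the complex of the two partners, in electronic energy at ωB97M-V/def2-TZVP//B3LYP-D3(BJ)/def2-SVP in the gas phase.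

How long are C2-C3 and N5-C4 further along the path, and what bond orders do they carry? At 50% of the stretch of the path in which the bonds change, the electronic energy at B3LYP-D3(BJ)/def2-SVP in the gas phase is 19.2 kcal/mol above the complex of the two partners, with C2-C3 at 2.00 Å (bond order 0.62), N5-C4 at 2.22 Å (0.47).

And how short have C2-C3 and N5-C4 become further on still? At 96% of that stretch the energy is -15.6 kcal/mol, with C2-C3 at 1.57 Å (bond order 0.95), N5-C4 at 1.71 Å (0.83).

At 96% of that stretch the path is not yet at its end: the energy there lies 8.1 kcal/mol above the minimum at the product end of the path. The step comes out with a -23.7 kcal/mol reaction energy between the minima at the two ends of the path, in electronic energy at B3LYP-D3(BJ)/def2-SVP in the gas phase. B3LYP-D3(BJ)/def2-SVP puts this step's reaction energy too high: on the same geometries ωB97M-V/def2-TZVP gives -31.7 kcal/mol.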